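On the board we have `CC(C)O/[CH:1]=[CH:8]/[CH2:7][O:4][C:2](C)=[NH:5]>>CC(C)O[C@H:1]([NH:5][C:2](C)=[O:4])[CH:8]=[CH2:7]`. C1 carries the isopropoxy oxygen and a double bond to C8. C7 is a methylene carbon that carries O4, and O4 in turn is bound to C2. C2 carries a methyl group and a double bond to N5, and N5 bears one hydrogen. Reading across to the product, N5-C1 forms and O4-C7 breaks. In the same step C2-O4 rises to a double bond, N5-C2 drops to a single bond, C7-C8 rises to a double bond and C8-C1 drops to a single bond. On the right-hand side, C1 carries the isopropoxy oxygen, the amide nitrogen and a vinyl group.

As drawn, from left to right, this step is a [3,3]-sigmatropic rearrangement of an allylic imidate to an amide (the Overman type).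

We locate the saddle point and the minima on both sides by optimisation at B3LYP-D3(BJ)/def2-SVP, in gas phase. At that saddle point the reacting atoms form a ring of six atoms, in a chair. Three questions now stand on the board. How high is this saddle point above the reactant? How far does that height differ from level to level, with the structures left as they are? And what is the reaction energy at each level?

Unless something else is named, barriers are counted from the reactant at its lowest located minimum and given in electronic energy, in the gas phase, at B3LYP-D3(BJ)/def2-SVP. Starting at the level of the optimisation, the step has to cross a 31.7 kcal/mol barrier at B3LYP-D3(BJ)/def2-SVP in the gas phase, in electronic energy, above the reactant at its lowest located minimum. The calculation also returns a reaction energy of -16.8 kcal/mol at B3LYP-D3(BJ)/def2-SVP in the gas phase, in electronic energy, between the reactant and the product, each at its lowest located minimum.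

Now we leave the structures alone and change the level by single points. One single point brings a 34.2 kcal/mol barrier at B3LYP/6-31G(d)//B3LYP-D3(BJ)/def2-SVP in the gas phase, in electronic energy, above the reactant at its lowest located minimum. The same level pairs this with a reaction energy of -14.2 kcal/mol at B3LYP/6-31G(d)//B3LYP-D3(BJ)/def2-SVP in the gas phase, in electronic energy, between the reactant and the product, each at its lowest located minimum. From B3LYP-D3(BJ)/def2-SVP to B3LYP/6-31G(d)//B3LYP-D3(BJ)/def2-SVP the barrier, counted from the reactant at its lowest located minimum, rises by 2.5 kcal/mol; both barriers are in electronic energy in the gas phase.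

Our remaining single point brings a 35.8 kcal/mol barrier at ωB97X-D/6-311+G(d,p)//B3LYP-D3(BJ)/def2-SVP in the gas phase, in electronic energy, above the reactant at its lowest located minimum. With it comes a reaction energy of -17.7 kcal/mol at ωB97X-D/6-311+G(d,p)//B3LYP-D3(BJ)/def2-SVP in the gas phase, in electronic energy, between the reactant and the product, each at its lowest located minimum. From B3LYP-D3(BJ)/def2-SVP to ωB97X-D/6-311+G(d,p)//B3LYP-D3(BJ)/def2-SVP the barrier, counted from the reactant at its lowest located minimum, rises by 4.1 kcal/mol; both barriers are in electronic energy in the gas phase.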